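The forecaster's first thought was that a four-centre closure of two double bonds should not run with both new bonds forming evenly. It reasoned that the step could go through only if the two ends of the ring closed to unequal degrees, with charge separating between the two molecules.

What do the drawn structures require? Partner A is `C/[CH:4]=[CH:2]/N`, which bears C2 and C4, and partner B is `N[CH:5]=[O:7]`, which bears C5 and O7. The whole change is `C/[CH:4]=[CH:2]/N.N[CH:5]=[O:7]>>C[CH:4]1[CH:5](N)[O:7][CH:2]1N`. Two bonds form, C4-C5 and C2-O7, and the product `CC1C(N)OC1N` holds a ring of four atoms: three carbons and one oxygen. Each of the two carbons next to the ring oxygen bears an amino group, and the third ring carbon bears the methyl group.

Which bond would be further along? The forecaster reasoned that the amino group on C2 should push electron density toward C4, and that C5 should be the site open to attack. It therefore expected the carbon-carbon distance to be that of a bond on its way to completion. The carbon-oxygen distance was expected to stay long, with positive charge gathering on C2 and negative charge on O7.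

How high would the barrier be? The forecaster argued that the amino group on C5 should blunt the carbonyl carbon's appetite for electrons. It thought that the missing surroundings would leave the separated charges without support, and that the loss of conjugation in both molecules should add to the cost. From this it expected a high barrier.

Where on the path would the saddle point lie? The forecaster judged that one bond would be partly made and the other scarcely started, and it reasoned that charge separation should set the energy, so it guessed a central position.

Now to the optimised saddle point, where the reacting atoms form a ring of four atoms. For the carbon-carbon contact the calculation finds a C4-C5 distance of 1.71 Å at the transition state. On this distance, the forecast of 2.00 Å for C4-C5 is 0.29 Å longer than the calculated value.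

The carbon-oxygen contact comes next, and the geometry has a C2-O7 distance of 2.30 Å. The forecast of 2.45 Å for C2-O7 is 0.15 Å longer than the calculated value and counts as a hit.

How far have the bonds come by a count of electrons? A convention is needed here: by bond order is meant the Wiberg bond order in the IAO basis, by charge the IAO charge, at B3LYP-D3(BJ)/def2-SVP. By that count, C4-C5 has made 71% of its change in bond order at the transition state, and C2-O7 has made 22% of its change in bond order. Over both bonds, the two forming bonds have made 47% of their change in bond order on average. As to the place of the saddle point on the path, the blind forecast that the transition state would be central holds: the transition state is central.

What happens to the charge? Between the two molecules, partner A has given up 0.47 e of charge at the transition state. On the oxygen the analysis assigns a charge of -0.47 e on O7 at the reactant end of the path and a charge of -0.70 e on O7 at the transition state. For the carbon that it is to join, the values are a charge of -0.03 e on C2 at the reactant end of the path and a charge of 0.16 e on C2 at the transition state.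

What does it cost to bring the two molecules into shape? For all that follows, energies are given in electronic energy at M06-2X/def2-TZVP//B3LYP-D3(BJ)/def2-SVP in the gas phase, unless something else is named, and a barrier is counted from the separated molecules. In the split of the climb into its parts, the 17.1 kcal/mol of electronic energy to distort partner A, the 35.8 kcal/mol of electronic energy to distort partner B and the electronic interaction energy of -12.3 kcal/mol between them add up to the barrier of 40.6 kcal/mol in electronic energy above the separated molecules at B3LYP-D3(BJ)/def2-SVP in the gas phase.

The remaining question is the height of the barrier itself. The single-point energy on this geometry yields a barrier of 42.0 kcal/mol in electronic energy above the separated molecules at M06-2X/def2-TZVP//B3LYP-D3(BJ)/def2-SVP in the gas phase. Regarding the height, the blind forecast of 35.0 kcal/mol for the barrier in electronic energy above the separated molecules at M06-2X/def2-TZVP//B3LYP-D3(BJ)/def2-SVP in the gas phase lies 7.0 kcal/mol under the calculated value.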